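`CC(C)/[CH:4]=[N+:8]1/CCC(=O)[N-:1]1.C[N:2]=[CH2:7]`

I change one group and nothing else: the substituent on C4 is isopropyl in one member and methoxymethyl in the other. The isopropyl member, as drawn, is `CC(C)/[CH:4]=[N+:8]1/CCC(=O)[N-:1]1.C[N:2]=[CH2:7]>>CC(C)[C@H:4]1[N:8]2CCC(=O)[N:1]2[CH2:7][N:2]1C`. The methoxymethyl member starts from `COC/C=[N+]1/CCC(=O)[N-]1` and meets the same imine, `C=NC`.

The dipole is built on a five-membered ring. Its two ring nitrogens, N1 and N8, stand side by side, and C4 hangs on N8 by a double bond. The imine brings N2 and C7. Two bonds form, C4-N2 and N1-C7, and a new ring closes through C4, N8, N1, C7 and N2. C4-N8 drops to a single bond, and N2-C7 drops to a single bond as well. The group that I changed sits directly on C4, an atom that gains a bond.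

What does that do at the bench chemist's main question, the barrier? Does the new bond at C4 look any different from one member to the other? What happens at N1-C7, at the other end of the dipole? And where does the step end?

Energies are given in electronic energy at ωB97M-V/def2-TZVP//B3LYP-D3(BJ)/def2-SVP in the gas phase and a barrier is counted from the separated molecules, unless something else is named. The members are compared by their exo transition states, and the endo ones are left out. In the calculation, going from the methoxymethyl member to the isopropyl member raises the barrier in electronic energy above the separated molecules at ωB97M-V/def2-TZVP//B3LYP-D3(BJ)/def2-SVP in the gas phase by 1.8 kcal/mol, from 15.5 kcal/mol to 17.3 kcal/mol.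

Now the two transition states. By bond order is meant the Wiberg bond order in the IAO basis, by charge the IAO charge, at B3LYP-D3(BJ)/def2-SVP. Begin with C4-N2, the new bond at the carbon that carries the group. The two members are about the same in the C4-N2 distance, the charge on C4, the charge on N1, the charge on N2 and the charge on C7, all at the transition state. The other new bond is N1-C7, at the opposite end of the dipole. For this bond, N1-C7 at the transition state of the methoxymethyl member, 2.09 Å, is longer than that bond at the transition state of the isopropyl member, 2.05 Å.

Next, the two new bonds within each member. In the optimised structures, C4-N2 at the transition state of the methoxymethyl member, 2.02 Å, is shorter than N1-C7, 2.09 Å. For the other member, C4-N2 at the transition state of the isopropyl member, 2.02 Å, and N1-C7, 2.05 Å, are about the same. Here, at the transition state of the isopropyl member, C4-N2 and N1-C7 are about equally far along. Where do these points sit on the path? The transition state is central in both members.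

The step ends at `CC(C)[C@@H]1N(C)CN2C(=O)CCN12` for the isopropyl member and at `COC[C@H]1N(C)CN2C(=O)CCN12` for the methoxymethyl member. Comparing the two ends, the reaction energy in electronic energy between the separate, relaxed molecules of the two sides at ωB97M-V/def2-TZVP//B3LYP-D3(BJ)/def2-SVP in the gas phase for the methoxymethyl member, -33.6 kcal/mol, and that for the isopropyl member, -34.3 kcal/mol, are about the same.

The two barriers can also be set side by side by the method that produced the geometries: the barrier in electronic energy above the separated molecules at B3LYP-D3(BJ)/def2-SVP in the gas phase for the methoxymethyl member, 11.2 kcal/mol, is lower than that for the isopropyl member, 14.3 kcal/mol.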